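`C[Si](C)(C)O/[C:5](=[CH:8]/[C:3](C)=[O:6])[CH3:9]`

We start at the board with what sits around the reacting atoms. C5 carries the trimethylsilyloxy group and the methyl carbon C9. C8, with its one hydrogen, links C5 to C3. C3 carries the carbonyl oxygen O6 and another methyl group. Here is the step as drawn: `C[Si](C)(C)O/[C:5](=[CH:8]/[C:3](C)=[O:6])[CH3:9]>>C[Si](C)(C)O[C:5](/[CH:8]=[C:3](/C)[OH:6])=[CH2:9]`. As drawn, from left to right, this step is a [1,5] sigmatropic shift of hydrogen from a methyl group, cis to the carbonyl group, to the oxygen of an enone or enal, giving a dienol. Reading the two sides, H9 leaves C9 and lands on O6: H9-O6 forms and H9-C9 breaks. Along the chain, C9-C5 rises to a double bond, C8-C3 rises to a double bond, C5-C8 drops to a single bond and C3-O6 drops to a single bond. The ketone on the left becomes an enol on the right.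

How high should this climb be? The forecaster reasoned that a hydrogen shift over an all-carbon chain would have a high barrier. It reasoned that the carbonyl oxygen as the receiving end would lower that barrier somewhat. The forecaster thought that the silyloxy group on C5 would push electron density through C8 toward the carbonyl, that O6 would become more basic, and that H9-C9 would loosen. The forecaster expected a barrier above a typical proton transfer and below a purely hydrocarbon shift.

And the energy of the step? The forecaster reasoned that turning a ketone into an enol would cost energy because the bonds lost from the ketone would be stronger than the bonds gained in the enol. It expected the new conjugated diene and the lost enone conjugation to roughly cancel. The forecaster concluded that the step would be uphill.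

Now we go to the numbers. What follows is electronic energy at ωB97M-V/def2-TZVP on geometries from B3LYP-D3(BJ)/def2-SVP in the gas phase, with each barrier counted from the minimum at the reactant end of the path, wherever nothing else is named. For this saddle point the calculation gives a 28.4 kcal/mol barrier at ωB97M-V/def2-TZVP//B3LYP-D3(BJ)/def2-SVP in the gas phase, in electronic energy, above the minimum at the reactant end of the path. The blind forecast of 33.0 kcal/mol for the barrier in electronic energy above the minimum at the reactant end of the path at ωB97M-V/def2-TZVP//B3LYP-D3(BJ)/def2-SVP in the gas phase was 4.6 kcal/mol too high.

We now walk through the kinds of energy for this same saddle point. With zero-point energy we have a 25.9 kcal/mol barrier at ωB97M-V/def2-TZVP//B3LYP-D3(BJ)/def2-SVP in the gas phase, in electronic energy with zero-point energy, above the minimum at the reactant end of the path. Enthalpy gives a 25.1 kcal/mol barrier at ωB97M-V/def2-TZVP//B3LYP-D3(BJ)/def2-SVP in the gas phase, in enthalpy, above the minimum at the reactant end of the path. The free energy of activation is the difference in Gibbs free energy between the saddle point and the reactant minimum, the quantity that enters the rate constant of transition state theory. The harmonic treatment gives a 27.3 kcal/mol barrier at ωB97M-V/def2-TZVP//B3LYP-D3(BJ)/def2-SVP in the gas phase, in free energy (harmonic, 1 atm), above the minimum at the reactant end of the path. The treatment of the low modes gives a 26.9 kcal/mol barrier at ωB97M-V/def2-TZVP//B3LYP-D3(BJ)/def2-SVP in the gas phase, in free energy (low modes after Grimme, 1 atm), above the minimum at the reactant end of the path. The standard state comes next, with a 27.3 kcal/mol barrier at ωB97M-V/def2-TZVP//B3LYP-D3(BJ)/def2-SVP in the gas phase, in free energy (harmonic, 1 M), above the minimum at the reactant end of the path. Both choices at once give a 26.9 kcal/mol barrier at ωB97M-V/def2-TZVP//B3LYP-D3(BJ)/def2-SVP in the gas phase, in free energy (low modes after Grimme, 1 M), above the minimum at the reactant end of the path.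

Now we keep the geometries and swap the level. The barrier in electronic energy above the minimum at the reactant end of the path in the gas phase, always with the saddle point and the minima on both sides as optimised at B3LYP-D3(BJ)/def2-SVP, comes to 26.2 kcal/mol at B3LYP-D3(BJ)/def2-SVP, 28.8 kcal/mol at M06-2X/6-311+G(d,p), 28.3 kcal/mol at M06-2X/def2-TZVP and 28.4 kcal/mol at ωB97M-V/def2-TZVP. We can read each shift on its own. With B3LYP-D3(BJ)/def2-SVP as the reference, M06-2X/6-311+G(d,p)//B3LYP-D3(BJ)/def2-SVP gives a barrier, counted from the minimum at the reactant end of the path, that is 2.6 kcal/mol higher, in electronic energy in the gas phase. In the same way, with B3LYP-D3(BJ)/def2-SVP as the reference, M06-2X/def2-TZVP//B3LYP-D3(BJ)/def2-SVP gives a barrier, counted from the minimum at the reactant end of the path, that is 2.1 kcal/mol higher, in electronic energy in the gas phase.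

Last come the solvent models. The barrier, counted from the minimum at the reactant end of the path, rises by 1.1 kcal/mol on the way from the gas phase into a conductor-like polarizable continuum model of acetonitrile, at B3LYP-D3(BJ)/def2-SVP, in electronic energy. Next, the barrier, counted from the minimum at the reactant end of the path, moves by 0.8 kcal/mol on the way from the gas phase into the SMD (solvation model based on density) continuum model of acetonitrile, at B3LYP-D3(BJ)/def2-SVP, in electronic energy: the two values count as about the same. Then the barrier, counted from the minimum at the reactant end of the path, moves by 0.6 kcal/mol on the way from the gas phase into a conductor-like polarizable continuum model of toluene, at B3LYP-D3(BJ)/def2-SVP, in electronic energy: the two values count as about the same. And the barrier, counted from the minimum at the reactant end of the path, moves by 0.5 kcal/mol on the way from the gas phase into the SMD (solvation model based on density) continuum model of toluene, at B3LYP-D3(BJ)/def2-SVP, in electronic energy: the two values count as about the same.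

Where does the step lead? The path ends at a 13.7 kcal/mol reaction energy at B3LYP-D3(BJ)/def2-SVP in the gas phase, in electronic energy, between the minima at the two ends of the path. The calculation also has an 11.9 kcal/mol reaction energy at ωB97M-V/def2-TZVP//B3LYP-D3(BJ)/def2-SVP in the gas phase, in electronic energy, between the minima at the two ends of the path. The blind forecast of 9.0 kcal/mol for the reaction energy in electronic energy between the minima at the two ends of the path at ωB97M-V/def2-TZVP//B3LYP-D3(BJ)/def2-SVP in the gas phase was 2.9 kcal/mol too low.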